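A: Start with the groups in `O=[N+]([O-])c1cccc(/[CH:8]=[CH:1]\[CH2:6][O:9][C:2]#[N:4])c1>>O=[N+]([O-])c1cccc([C@@H:8]([N:4]=[C:2]=[O:9])[CH:1]=[CH2:6])c1`. C8 carries a hydrogen and a benzene ring with a nitro group, and it is doubly bonded to C1. C6 is a methylene end joined to C1 and to O9, and O9 carries the cyano group, made of C2 and N4.

B: And on the right-hand side?

A: C8 keeps its hydrogen and its ring and now bears N4. C6 is the end of a vinyl group. N4-C8 forms and O9-C6 breaks. C1-C8 drops to a single bond, and C6-C1 rises to a double bond. C2-O9 rises to a double bond, and N4-C2 goes from triple to double.

As drawn, from left to right, this step is a [3,3]-sigmatropic rearrangement of an allylic cyanate or thiocyanate to an isocyanate or isothiocyanate.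

B: Where does the geometry come from?

A: The saddle point and the minima on both sides were optimised at B3LYP-D3(BJ)/def2-SVP in the gas phase. At the saddle point the reacting atoms form a ring of six atoms. Every other level here is a single point on those geometries.

B: How high is the barrier, what does the step release, and how far do those numbers differ from level to level?

A: Read every energy as electronic energy at B3LYP-D3(BJ)/def2-SVP in the gas phase unless the sentence names something else, and every barrier as measured from the reactant at its lowest located minimum. The step has a 14.7 kcal/mol barrier at B3LYP-D3(BJ)/def2-SVP in the gas phase, in electronic energy, above the reactant at its lowest located minimum. Its energy balance comes out as a -27.9 kcal/mol reaction energy at B3LYP-D3(BJ)/def2-SVP in the gas phase, in electronic energy, between the reactant and the product, each at its lowest located minimum.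

B: Keep the functional and change the basis set: what does B3LYP-D3(BJ)/6-31G(d) give?

A: On the same geometries the step has a 13.6 kcal/mol barrier at B3LYP-D3(BJ)/6-31G(d)//B3LYP-D3(BJ)/def2-SVP in the gas phase, in electronic energy, above the reactant at its lowest located minimum. The balance of the step comes to a -24.4 kcal/mol reaction energy at B3LYP-D3(BJ)/6-31G(d)//B3LYP-D3(BJ)/def2-SVP in the gas phase, in electronic energy, between the reactant and the product, each at its lowest located minimum. From B3LYP-D3(BJ)/def2-SVP to B3LYP-D3(BJ)/6-31G(d)//B3LYP-D3(BJ)/def2-SVP the barrier, counted from the reactant at its lowest located minimum, falls by 1.1 kcal/mol; both barriers are in electronic energy in the gas phase.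

B: Now another functional and another basis set. What comes from PBE0-D3(BJ)/def2-TZVP?

A: On those geometries the step has a 16.4 kcal/mol barrier at PBE0-D3(BJ)/def2-TZVP//B3LYP-D3(BJ)/def2-SVP in the gas phase, in electronic energy, above the reactant at its lowest located minimum. The balance of the step stands at a -27.7 kcal/mol reaction energy at PBE0-D3(BJ)/def2-TZVP//B3LYP-D3(BJ)/def2-SVP in the gas phase, in electronic energy, between the reactant and the product, each at its lowest located minimum. From B3LYP-D3(BJ)/def2-SVP to PBE0-D3(BJ)/def2-TZVP//B3LYP-D3(BJ)/def2-SVP the barrier, counted from the reactant at its lowest located minimum, rises by 1.7 kcal/mol; both barriers are in electronic energy in the gas phase.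

B: And the remaining level, ωB97M-V/def2-TZVP?

A: Here the step has a 19.5 kcal/mol barrier at ωB97M-V/def2-TZVP//B3LYP-D3(BJ)/def2-SVP in the gas phase, in electronic energy, above the reactant at its lowest located minimum. Its balance is a -25.3 kcal/mol reaction energy at ωB97M-V/def2-TZVP//B3LYP-D3(BJ)/def2-SVP in the gas phase, in electronic energy, between the reactant and the product, each at its lowest located minimum. From B3LYP-D3(BJ)/def2-SVP to ωB97M-V/def2-TZVP//B3LYP-D3(BJ)/def2-SVP the barrier, counted from the reactant at its lowest located minimum, rises by 4.8 kcal/mol; both barriers are in electronic energy in the gas phase.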